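In `O=[C:6]1[CH2:2][CH:9]=[C:7]1c1ccoc1>>O=[C:6]=[C:7](c1ccoc1)[CH:9]=[CH2:2]`, the groups on the reacting atoms can be read directly from the drawing: C6 bears a carbonyl oxygen, C7 bears a furan ring, C9 bears one hydrogen and C2 bears two.

The step drawn here, read from left to right, is an electrocyclic ring opening of a cyclobutenone to a vinylketene.

The reactant is a four-membered carbocycle made up of C6, C2, C9 and C7, and every atom of that ring is a reacting atom. C6 is the carbonyl carbon, bonded within the ring to the methylene carbon C2 on one side and to C7 on the other. C7 and C9 share the double bond of the ring, and C2 links C9 back to C6. The furan is attached to C7 by a single bond, through the ring carbon separated from the furan oxygen by one further ring carbon. Its five-membered ring of four carbons and one oxygen carries no labels and is drawn alike on both sides. No atom carries a formal charge in either structure, and one molecule becomes one molecule.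

All four bonds of the carbocycle change. C6-C2 breaks, and this is the one bond lost; no new connection between atoms appears, so the ring opens into a chain. C6-C7 rises to a double bond, which leaves C6 with two double bonds, one to oxygen and one to C7, and makes up the ketene unit. C9-C2 rises to a double bond, and C2 becomes the methylene end of a vinyl group. C7-C9 drops to a single bond, and this bond joins the ketene carbon C7, still bearing the furan ring, to that vinyl group.

B3LYP-D3(BJ)/def2-SVP for energies, geometries and harmonic frequencies alike, an ideal gas at 298.15 K and 1 atm; in this class one molecule passes through the saddle point, and barriers count from the reactant at its lowest located minimum. Added here are the changes in zero-point energy and thermal enthalpy and the entropy term, which is minus the temperature times the change in entropy. A correction of -2.0 kcal/mol leads from 27.6 kcal/mol in electronic energy to 25.6 kcal/mol in free energy. By itself the entropy term is -0.3 kcal/mol: on one molecule's way to the saddle point, translation and nearly all rotation stay as they were. In the 606 reactions counted for this class the median correction is -1.8 kcal/mol, four in five from -2.4 kcal/mol to -1.3 kcal/mol; here it lies inside that range. Among these reactions a correction of -1.8 kcal/mol brought the electronic barrier to the one in free energy, within a margin of 0.6 kcal/mol, in at least four cases in five. Here: 27.6 kcal/mol less 1.8 kcal/mol leaves 25.8 kcal/mol, against 25.6 kcal/mol computed: 0.2 kcal/mol apart, inside the margin.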